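The forecaster saw the drawn step, the bonds that change, the level and the medium, and it saw no number of the calculation. The step as drawn is `COC(=O)[C@@H](C)CCC[C@@]1(C)CCc2c(c(C)c(C)[c:6]([O-:2])c2C)O1.[CH3:9][Br:7]>>COC(=O)[C@@H](C)CCC[C@@]1(C)CCc2c(c(C)c(C)[c:6]([O:2][CH3:9])c2C)O1.[Br-:7]`. The drawing shows a substitution of halide by an aryloxide. In the substrate, O2 is bonded to ring carbon C6 and carries the negative charge. In the bromomethane, C9 bears Br7. In the product O2 is bonded to C9, and Br7 stands alone as bromide. So O2-C9 forms and C9-Br7 breaks. The ester group at the far end of the side chain is drawn the same on both sides.

The forecaster pictured O2 attacking C9 from the rear while the bromide leaves. The forecaster reasoned that C9 would be an open target and that bromide would be a good leaving group. It reasoned that a phenoxide would be a weaker nucleophile than an alkoxide because its charge would spread into the ring. The forecaster thought that the three ring methyl groups and the ring ether oxygen would push density toward O2. It judged that the two flanking methyl groups should cost little. The forecaster expected a clearly exothermic step since a strong carbon-oxygen bond would form. The forecaster reasoned that such a step should have a somewhat early transition state. In the forecaster's view O2-C9 should stay long there and C9-Br7 should be stretched moderately. From these points the forecaster guessed one figure for the barrier and one length for each of the two changing bonds.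

A neural network potential named OrbMol v2 produced both energies and geometries. The scale is gas-phase electronic energy, from the two partners' complex, if nothing else is said.

How high is the step? The calculation gives it a 9.3 kcal/mol barrier, and the blind guess of 12.0 kcal/mol for the barrier lay 2.7 kcal/mol too high. The path began from a single starting conformer.

What does the transition state look like? The computed structure has O2-C9-Br7 at 178° at the saddle point. GFN2-xTB yielded the Wiberg bond orders and the charges. Around O2 the computed values are an O2-C9 bond order of 0.33 in the transition state and a C6-O2 bond order of 1.27. On the bromide side stands a C9-Br7 bond order of 0.56.

Now the carbon-bromine bond. The reactants show a C9-Br7 distance of 1.96 Å in the path's first minimum, set against C9-Br7 at 2.33 Å at the saddle. The forecast of 2.33 Å for C9-Br7 came out right to the printed digit.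

That leaves the new carbon-oxygen bond. The product shows O2-C9 measuring 1.44 Å at the path's end, set against O2-C9 at 2.05 Å in the transition state. The guess of 2.03 Å for O2-C9 was 0.02 Å too short. The potential was trained to match ωB97M-V/def2-TZVPD.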